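`[CH:5]#[N+:9][NH-:8].C[C:6](C)=[CH2:3]`

Exam question: what happens to the addition of `[CH:5]#[N+:9][NH-:8]` across a carbon-carbon double bond when one methyl group on C6 of the alkene partner is replaced by an acetyl group?

The ring of atoms in which the bonds change has five members: C5, N9 and N8 come from `[CH:5]#[N+:9][NH-:8]`, while C3 and C6 come from the alkene. C5-C6 forms and N8-C3 forms, and these two new bonds close the ring. C6-C3 drops to a single bond, and the drawn triple bond C5-N9 becomes a double bond. With the reacting atoms labelled, the methyl member is `[CH:5]#[N+:9][NH-:8].C[C:6](C)=[CH2:3]>>C[C:6]1(C)[CH:5]=[N:9][NH:8][CH2:3]1`.

The alkene of the methyl member is `[CH2:3]=[C:6](C)C`, with two methyl groups on C6. The alkene of the acetyl member is `[CH2:3]=[C:6](C)C(C)=O`, with one methyl group and one acetyl group on C6, the acetyl group attached through its carbonyl carbon. C3 carries two hydrogens in both members. The change thus sits directly on an atom that gains a bond, and C3, the atom that gains the other new bond, is its neighbour.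

Three questions are open. How high is the barrier in each member? How far have the two new bonds come at each transition state? Where does each step end?

For the energies, energies are given in electronic energy at ωB97M-V/def2-TZVP//B3LYP-D3(BJ)/def2-SVP in the gas phase, unless something else is named, and a barrier is counted from the separated molecules. In the calculation, from the methyl member to the acetyl member the barrier in electronic energy above the separated molecules at ωB97M-V/def2-TZVP//B3LYP-D3(BJ)/def2-SVP in the gas phase goes down by 5.9 kcal/mol, from 11.8 kcal/mol to 5.9 kcal/mol.

Now the transition states, where bond orders are Wiberg bond orders in the IAO basis, at B3LYP-D3(BJ)/def2-SVP. The bond to ask about at the start is C5-C6, which ends on the atom bearing the changed group. The next is N8-C3, which ends on its neighbour. Setting the two members side by side, the two members are about the same in the mean share of their change in bond order that the two forming bonds have made, the share of its change in bond order that C5-C6 has made, the share of its change in bond order that N8-C3 has made and the synchronicity, all at the transition state. Within the acetyl member, N8-C3 and C5-C6 are about equally far along at the transition state of the acetyl member. As for the position on the reaction path, the transition state is early in both members.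

The products are `C[C:6]1(C)[CH:5]=[N:9][NH:8][CH2:3]1` and `CC(=O)[C@@:6]1(C)[CH:5]=[N:9][NH:8][CH2:3]1`. Each holds a five-membered ring with a double bond between C5 and N9, a hydrogen on N8, and C6 bonded to four carbon atoms. For these two ring closures the calculation finds that the reaction energy in electronic energy between the separate, relaxed molecules of the two sides at ωB97M-V/def2-TZVP//B3LYP-D3(BJ)/def2-SVP in the gas phase for the methyl member, -65.6 kcal/mol, is lower than that for the acetyl member, -64.4 kcal/mol.

The method that supplied the geometries has barriers of its own, and there the barrier in electronic energy above the separated molecules at B3LYP-D3(BJ)/def2-SVP in the gas phase for the methyl member, 8.5 kcal/mol, is higher than that for the acetyl member, 2.7 kcal/mol.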